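Bonds to make, reading from `COC(=O)[C:9](C)=[N+:2]=[N-:5].C[C:8]#[C:6]c1ncco1>>COC(=O)[C@@:9]1(C)[N:2]=[N:5][C:6](c2ncco2)=[C:8]1C`: C9-C8 forms and N5-C6 forms, two new bonds, and nothing on the drawing breaks outright. C9-N2 is drawn double on the left and drops to a single bond in the product. C8-C6 is drawn triple on the left and double on the right. On the left N2 carries the formal positive charge and N5 the formal negative one; on the right both are neutral. C9 carries a methyl group and the ester group, C8 carries a methyl group, and C6 carries the oxazole ring. Going round the product: C9, N2, N5, C6, C8, then C9 again, a ring of five atoms.

The step drawn here, read from left to right, is a 1,3-dipolar cycloaddition of a diazo compound to an alkyne.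

At the saddle point the reacting atoms form a ring of five atoms, and the shape is s-trans: the oxygen of the non-reacting carbonyl group on C9 lies on the side of its bond to C9 away from the double bond C9-N2. The saddle point and the minima on both sides were optimised at B3LYP-D3(BJ)/def2-SVP, and every other level here is a single point on those geometries.

Open questions for later me: how high is the barrier at the geometry's own level? What does going to each other level do to that number? And what reaction energy does each level give?

Convention from here on: unless the sentence names something else, read every energy as electronic energy at B3LYP-D3(BJ)/def2-SVP in the gas phase and every barrier as measured from the complex of the two partners.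

Shifts come before the barriers, taking the levels by their names. Start with the level that carries the same functional name and basis set as the reference: with B3LYP-D3(BJ)/def2-SVP as the reference, B3LYP/def2-SVP//B3LYP-D3(BJ)/def2-SVP moves the barrier, counted from the complex of the two partners, by no more than 0.2 kcal/mol, in electronic energy in the gas phase: the two values count as about the same. Next comes the level with the other basis set: with B3LYP-D3(BJ)/def2-SVP as the reference, B3LYP/6-31G(d)//B3LYP-D3(BJ)/def2-SVP gives a barrier, counted from the complex of the two partners, that is 1.4 kcal/mol lower, in electronic energy in the gas phase (this shift includes the effect of dropping the dispersion correction). Then the level with the other functional: with B3LYP-D3(BJ)/def2-SVP as the reference, PBE0-D3(BJ)/def2-SVP//B3LYP-D3(BJ)/def2-SVP gives a barrier, counted from the complex of the two partners, that is 1.7 kcal/mol lower, in electronic energy in the gas phase.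

Now the barriers themselves. For the reference, the calculation puts the saddle point at a barrier of 25.1 kcal/mol above the complex of the two partners, in electronic energy at B3LYP-D3(BJ)/def2-SVP in the gas phase. In the same order as the shifts, the opening single point comes out with a barrier of 25.3 kcal/mol above the complex of the two partners, in electronic energy at B3LYP/def2-SVP//B3LYP-D3(BJ)/def2-SVP in the gas phase. The next one has a barrier of 23.7 kcal/mol above the complex of the two partners, in electronic energy at B3LYP/6-31G(d)//B3LYP-D3(BJ)/def2-SVP in the gas phase. The closing one has a barrier of 23.4 kcal/mol above the complex of the two partners, in electronic energy at PBE0-D3(BJ)/def2-SVP//B3LYP-D3(BJ)/def2-SVP in the gas phase.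

Now the product end of the path, with the ring closed. The reference level has a reaction energy that comes to -36.7 kcal/mol between the minima at the two ends of the path, in electronic energy at B3LYP-D3(BJ)/def2-SVP in the gas phase. Same order again, starting with a reaction energy that comes to -36.1 kcal/mol between the minima at the two ends of the path, in electronic energy at B3LYP/def2-SVP//B3LYP-D3(BJ)/def2-SVP in the gas phase. The next single point has a reaction energy that comes to -39.3 kcal/mol between the minima at the two ends of the path, in electronic energy at B3LYP/6-31G(d)//B3LYP-D3(BJ)/def2-SVP in the gas phase. The closing one has a reaction energy that comes to -46.0 kcal/mol between the minima at the two ends of the path, in electronic energy at PBE0-D3(BJ)/def2-SVP//B3LYP-D3(BJ)/def2-SVP in the gas phase.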